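On seeing `C1(=O)C(OC)=CC(=O)c2c1c([CH:9]=[O:1])c(n2C)C.C1[C:3](=[CH:10]CCC1)[N:7]1CCC[C@H]1[C:2]([OH:4])=O>>C1[C@@H]([C:2](=O)[O-:4])/[N+:7](=[C:3]2\CCCC[C@H:10]2[C@@H:9](c2c(n(C)c3c2C(=O)C(=CC3=O)OC)C)[OH:1])CC1`, the forecaster thought at once of an attack of C10 on C9.

In kind, the step is an addition of a proline enamine to an aldehyde.

I read the drawing before anything else. The enamine double bond is C3-C10, and N7 sits on C3. The aldehyde group is C9 and O1. H4 sits on O4 of the acid group, and C2 carries O4. Two bonds form and one breaks. C9-C10 forms. O1-H4 forms. H4-O4 breaks. C3-C10 becomes single, and N7-C3 becomes double. C9-O1 becomes single. In the product, N7 bears a positive charge and O4 a negative one. I commit to that list and go on.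

Now for the forecaster's reasoning. The forecaster expected one cyclic, concerted transition state with the acid as an internal shuttle for H4. The forecaster judged the enamine a good donor. It reasoned that the pyrrole nitrogen would weaken the aldehyde as a target, and that the fused quinone would largely offset this. The forecaster assumed that the acid would sit against O1 in the reactants, with the carbonyl prepared for protonation. It thought that some cost would remain, because the partners would have to reorganise. The ring would also have to twist to bring C10 over C9, and some enamine conjugation should be lost. The forecaster argued that charge separation would be costly in the gas phase. It concluded that proton transfer would have to keep pace with carbon-carbon bond formation. From all this the forecaster inferred a number for the barrier.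

The hydrogen came next. The forecaster expected H4 to be roughly shared between the two oxygens. It reasoned that the much more basic O1 would draw the proton toward itself. It guessed that H4 would even so stay slightly closer to O4.

Now I turn to the calculation.

A neural network potential named OrbMol v2 yielded both geometries and energies.

The scale is gas-phase electronic energy, from the complex of both partners.

For this step the calculation yields a 15.2 kcal/mol barrier. Just one starting conformer and arrangement of the partners was followed.

The blind forecast of 12.0 kcal/mol for the barrier ended up 3.2 kcal/mol too low.

For the balance of the step I note a reaction energy of -2.8 kcal/mol, from the first minimum to the last.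

Next comes the new carbon-carbon bond. The product has C9-C10 of length 1.57 Å at the product end of the path. The saddle point has C9-C10 at 1.96 Å at the transition state.

I want to see how far each bond has changed there. Bond orders are Wiberg values, by GFN2-xTB.

For the bond being made I read a bond order of 0.44 for C9-C10 at the saddle. The enamine unit shows a bond order of 1.30 for C3-C10 and a bond order of 1.38 for N7-C3. The two oxygen groups show a bond order of 1.38 for C9-O1 and a bond order of 1.26 for O4-C2. The proton's two bonds show a bond order of 0.62 for H4-O4 and a bond order of 0.21 for O1-H4.

I stay with the proton and go to its lengths. The acid in the reactant has H4-O4 measuring 0.98 Å at the start of the path. The computed saddle point shows H4-O4 at 1.06 Å at the saddle point.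

The guess of 1.17 Å for H4-O4 turned out 0.11 Å too long.

One length remains. The product has O1-H4 of length 0.99 Å at the path's end. The saddle point has O1-H4 measuring 1.43 Å in the transition state.

The guess of 1.28 Å for O1-H4 lay 0.15 Å too short. The potential aims to copy ωB97M-V in def2-TZVPD. A fit to DFT on steps of this kind lowered the energy of the saddle point by three tenths of a kcal/mol. Electronic energies contain no zero-point energy, while a hydrogen moves in this step.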